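`CC[C@@:2]1(c2cc(F)cc(F)c2)[CH2:9][C:7](=O)[O:4]1>>CC[C:2](c1cc(F)cc(F)c1)=[CH2:9].O=[C:7]=[O:4]`

`CC[C@@:2]1(C2CC2)[CH2:9][C:7](=O)[O:4]1>>CC[C:2](C1CC1)=[CH2:9].O=[C:7]=[O:4]`

The pair shown is made of two reactions of a single class: from left to right as drawn, a loss of carbon dioxide from a beta-lactone ([2+2] cycloreversion to an alkene) each time.

Both reactions start from one molecule and end in two. On the left-hand side stands a beta-lactone, whose four-membered ring carries an ethyl group on one carbon and a carbonyl oxygen on another. The ring atoms are C2, C9, C7 and O4: C2 is bonded to C9 and O4, and C7 is bonded to C9 and O4, with the carbonyl oxygen on C7. On the right-hand side stand an alkene and carbon dioxide. The alkene holds C2 and C9, with C9 as its methylene end; carbon dioxide holds C7, O4 and the carbonyl oxygen of the left-hand side. Two bonds of the left-hand side are gone on the right: C9-C7 and C2-O4. C2-C9 rises to a double bond, and O4-C7 rises to a double bond; no pair of atoms unbonded on the left is bonded on the right. One group is changed: the 3,5-difluorophenyl member bears a 3,5-difluorophenyl ring where the cyclopropyl member bears a cyclopropyl ring. This group sits on C2 on both sides, directly on an atom whose bonds change: on the left-hand side on the ring carbon bonded to O4, on the right-hand side on the alkene carbon double-bonded to C9. The two fluorine atoms of the 3,5-difluorophenyl member stand further off, on the ring of the group.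

Either member's reaction energy is a difference between the separate, relaxed molecules of the two sides: right-hand side less left-hand side; reaction energies are ranked with their signs, the more negative being the lower, and not ranked at 1.0 kcal/mol or less apart; the four reaction energies are electronic energies, computed at B3LYP-D3(BJ)/def2-SVP; the structures of reactants and products were optimised once, in the gas phase, and both media use them. Taken in the gas phase, the reaction energy is -7.7 kcal/mol in the 3,5-difluorophenyl member's case and -4.7 kcal/mol in the cyclopropyl member's; the two differ by 3.0 kcal/mol, with the 3,5-difluorophenyl member the lower. The 3,5-difluorophenyl member's reaction energy in a conductor-like polarizable continuum model of acetonitrile amounts to -5.0 kcal/mol, the cyclopropyl member's to -2.0 kcal/mol; the two differ by 3.0 kcal/mol, with the 3,5-difluorophenyl member the lower. The cyclopropyl member's reaction energy less the 3,5-difluorophenyl member's equals the energy of an exchange on paper, in which the cyclopropyl member's reaction runs forwards and the 3,5-difluorophenyl member's backwards. The 3,5-difluorophenyl member's reaction energy shifts by +2.7 kcal/mol between the gas phase and the conductor-like model of acetonitrile; the cyclopropyl member's shifts by +2.7 kcal/mol: the difference stays at +3.0 kcal/mol, the same to the tenth. For this class the count runs over 196 pairs, which draw on 106 reactions: the median sizes are 2.7 kcal/mol for the shift of a reaction energy and 0.6 kcal/mol for the change of a difference; in eight pairs out of ten the change stays at 1.0 kcal/mol or less; 140 pairs can be ranked in the gas phase, and in the conductor-like model of acetonitrile the ranking is unchanged in 120, reversed in none and lost, as too close, in 20; this pair is part of that count. Given a further pair from this class, the difference in the gas phase is kept as the estimate in the conductor-like model of acetonitrile, with 1.0 kcal/mol either way covering eight cases out of ten; in 120 of the 140 ranked pairs the lower member stays the same; the 0.6 kcal/mol of a difference compares with 2.7 kcal/mol for a reaction energy on its own: at least double; the accuracy of the continuum model is not what these counts test. In this pair the difference is the same to the tenth at both settings, within the rule's 1.0 kcal/mol; the 3,5-difluorophenyl member stays the lower member, in the gas phase and in the conductor-like model of acetonitrile.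

How often such an estimate holds was counted on some computed cases of the class; for further cases it may hold less often.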